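The forecaster could see the structures, the bonds that change, the level, the medium and what was asked, while the numbers of the calculation stayed out of its sight. The reaction drawn is `c1ccc([CH:1]=[N+:7]=[N-:9])cc1.c1cc(C[C:4]#[CH:2])co1>>c1ccc([C@H:1]2[N:7]=[N:9][CH:2]=[C:4]2Cc2ccoc2)cc1`. The step drawn here, read from left to right, is a 1,3-dipolar cycloaddition of a diazo compound to an alkyne. Partner A is `[N-:9]=[N+:7]=[CH:1]c1ccccc1`, which bears C1, N7 and N9, and partner B is `[CH:2]#[C:4]Cc1ccoc1`, which bears C2 and C4. In the dipole, C1 bears the phenyl ring and N7 stands between C1 and N9. In the alkyne, C2 is the terminal carbon, and C4 bears the methylene group that links the triple bond to the furan ring. Two bonds form, C1-C4 and N9-C2, and a ring of five atoms closes from C1, N7, N9, C2 and C4. C1-N7 drops to a single bond, and C4-C2 drops from a triple to a double bond.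

The forecaster reasoned that the phenyl group would conjugate with the diazo carbon and raise the highest occupied orbital of the dipole, which would help. The forecaster judged the alkyne essentially unactivated, since its remote furan ring would stay out of conjugation with the triple bond. The forecaster reasoned that C1 bonding to C4 would put the phenyl-bearing carbon beside the carbon with the furan-bearing side chain. It thought that this arrangement would cost something. It reasoned that the barrier above a van der Waals complex of the two partners would be the usual one for an unactivated alkyne plus a small addition for this arrangement.

For the geometry, the forecaster expected a shorter forming distance for C1-C4 than for N9-C2, since it thought the softer, nucleophilic diazo carbon would bond ahead of the nitrogen. It also expected the phenyl on C1 and the substituent on C4 to stretch C1-C4 slightly. The forecaster concluded that the transition state would lie early on the path. It reasoned that both forming bonds would still be long there and the alkyne only slightly bent, and that a strongly exothermic ring formation would go with this.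

The energies come next, and unless something else is named, an energy here is an electronic energy at ωB97M-V/def2-TZVP on geometries from B3LYP-D3(BJ)/def2-SVP in the gas phase and a barrier is counted from the complex of the two partners. The path has a single stage. In the calculation, keeping the structures of the saddle point and of the minima on both sides as B3LYP-D3(BJ)/def2-SVP gave them, the barrier in electronic energy above the complex of the two partners in the gas phase is 20.9 kcal/mol at B3LYP-D3(BJ)/def2-SVP, 21.1 kcal/mol at B3LYP/6-31G(d), 22.3 kcal/mol at B3LYP-D3(BJ)/def2-TZVP, 24.5 kcal/mol at M06-2X/6-311+G(d,p) and 23.5 kcal/mol at ωB97M-V/def2-TZVP. The blind forecast of 16.0 kcal/mol for the barrier in electronic energy above the complex of the two partners at ωB97M-V/def2-TZVP//B3LYP-D3(BJ)/def2-SVP in the gas phase came out 7.5 kcal/mol too low. The step as a whole comes with a -46.1 kcal/mol reaction energy at ωB97M-V/def2-TZVP//B3LYP-D3(BJ)/def2-SVP in the gas phase, in electronic energy, between the minima at the two ends of the path.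

The optimised saddle point has C1-C4 measuring 2.26 Å at the transition state. The forecast of 2.25 Å for C1-C4 came out 0.01 Å too short, which counts as a hit. The nitrogen end of the new ring shows N9-C2 measuring 2.24 Å. The forecast of 2.55 Å for N9-C2 came out 0.31 Å too long. The finished ring has C1-C4 measuring 1.51 Å at the product end of the path and N9-C2 measuring 1.43 Å.

The electronic picture needs its definitions, and charges are IAO charges and bond orders are Wiberg bond orders in the IAO basis, at B3LYP-D3(BJ)/def2-SVP. Between the partners, partner A has given up 0.08 e of charge at the transition state, and partner B has taken up 0.08 e of charge at the transition state. The diazo carbon starts as C1 with a charge of -0.22 e at the reactant end of the path and appears as C1 with a charge of -0.13 e at the transition state. For the forming bonds, the bond order of C1-C4 at the transition state, 0.29, and that of N9-C2, 0.29, are about the same. The bonds already present in the partners stand at a C1-N7 bond order of 1.26 at the transition state, a C4-C2 bond order of 2.54 and an N9-N7 bond order of 2.27. Measured against the whole path, C1-C4 has made 29% of its change in bond order, and N9-C2 has made 26% of its change in bond order. The pair has a synchronicity of 0.95 at the transition state. On average the two forming bonds stand at 28% of their change in bond order at the transition state. The blind forecast that the transition state would be early holds: this is an early transition state.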